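For the step `c1ccc([C:7]#[N+:6][S-:8])cc1.COC(=O)OC[C:3]#[CH:4]>>COC(=O)OC[c:3]1[c:7](-c2ccccc2)[n:6][s:8][cH:4]1`, how high is the barrier, how long are the two forming contacts at the transition state, and where along the path does that transition state lie?

On seeing the structures, the forecaster pictured the nitrile carbon C7 and the sulfide sulfur S8 as the two ends of a dipole and the terminal alkyne as the molecule that adds across them. The step drawn here, read from left to right, is a 1,3-dipolar cycloaddition of a nitrile sulfide to an alkyne. Partner A is `[S-:8][N+:6]#[C:7]c1ccccc1`, which bears N6, C7 and S8, and partner B is `[CH:4]#[C:3]COC(=O)OC`, which bears C3 and C4.

The drawing already settles a good deal. In partner A, C7 carries the phenyl group and is triply bonded to N6. N6 carries the formal positive charge and is joined to S8, which carries the formal negative charge. In partner B, the triple bond joins C3 and C4. C4 bears a hydrogen, and C3 bears the methylene group that links the alkyne to the methyl carbonate group. Two bonds form, C7-C3 and S8-C4. The product as drawn has a five-membered ring of three carbons, one nitrogen and one sulfur, and it carries no formal charge. Going round that ring from C3, the atoms run C3, C7, N6, S8, C4 and back to C3. C4 keeps its hydrogen, and the phenyl group and the methyl carbonate group appear unchanged on the product side. Neither triple bond remains in the product as drawn.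

The forecaster reasoned that the ring closure would release a great deal of energy because the high-energy dipole would be relieved. Such a strongly exothermic closure should have an early transition state. Both forming bonds should still be long at that point. Sulfur should form its bond at a greater distance because of its size and diffuse orbitals. S8-C4 should therefore be noticeably longer than C7-C3. C7-C3 should lie near a typical carbon-carbon distance for a cycloaddition. The forecaster judged nitrile sulfides to be reactive dipoles, and it expected a low barrier above the complex of the two partners.

The calculation takes the separate molecules first. What do their frontier orbitals look like? Partner A has the HOMO of partner A at -5.7 eV at B3LYP-D3(BJ)/def2-SVP and the LUMO of partner A at -1.9 eV at B3LYP-D3(BJ)/def2-SVP. Partner B has the HOMO of partner B at -7.7 eV at B3LYP-D3(BJ)/def2-SVP and the LUMO of partner B at 0.3 eV at B3LYP-D3(BJ)/def2-SVP. Pairing these orbitals across the two molecules, the gap from the HOMO of partner A to the LUMO of partner B at B3LYP-D3(BJ)/def2-SVP, 6.0 eV, is larger than the gap from the HOMO of partner B to the LUMO of partner A at B3LYP-D3(BJ)/def2-SVP, 5.7 eV.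

The next matter is energy. For the energies, the setting, unless another is named: electronic energy, ωB97M-V/def2-TZVP//B3LYP-D3(BJ)/def2-SVP, the gas phase, with a barrier measured from the complex of the two partners. How much energy does the whole step involve? The overall change comes out as a reaction energy that comes to -78.7 kcal/mol in electronic energy between the minima at the two ends of the path at ωB97M-V/def2-TZVP//B3LYP-D3(BJ)/def2-SVP in the gas phase. Between the complex and the product, the path runs in one stage. How high is the climb to the saddle point? Level after level on the same structures (the saddle point and the minima on both sides, from B3LYP-D3(BJ)/def2-SVP), the barrier in electronic energy above the complex of the two partners in the gas phase reads 17.3 kcal/mol at B3LYP-D3(BJ)/def2-SVP, 19.7 kcal/mol at B3LYP/6-31G(d), 16.0 kcal/mol at PBE0-D3(BJ)/def2-SVP, 19.8 kcal/mol at ωB97X-D/def2-SVP and 18.8 kcal/mol at ωB97M-V/def2-TZVP. As to the height, the blind forecast of 11.0 kcal/mol for the barrier in electronic energy above the complex of the two partners at ωB97M-V/def2-TZVP//B3LYP-D3(BJ)/def2-SVP in the gas phase turned out 7.8 kcal/mol too low.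

How long are the two contacts at the saddle point? On the carbon side, the optimised structure has a C7-C3 distance of 2.35 Å at the transition state, and the forecast of 2.25 Å for C7-C3 turned out 0.10 Å too short, which counts as a hit. On the sulfur side, it has an S8-C4 distance of 2.64 Å, and the forecast of 2.55 Å for S8-C4 turned out 0.09 Å too short, which counts as a hit. In the finished ring, the same two atom pairs stand at a C7-C3 distance of 1.45 Å at the product end of the path and an S8-C4 distance of 1.72 Å.

Distances alone leave open how much bonding exists at the saddle point, and bond orders address that. For what follows, charges are IAO charges and bond orders are Wiberg bond orders in the IAO basis, at B3LYP-D3(BJ)/def2-SVP. The two new contacts carry a C7-C3 bond order of 0.22 at the transition state and an S8-C4 bond order of 0.27. The two former triple bonds show a C7-N6 bond order of 2.18 and a C3-C4 bond order of 2.59. Across the pair of molecules, partner A has given up 0.08 e of charge at the transition state, and partner B has taken up 0.08 e of charge at the transition state.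

Where on the path does the saddle point lie? Bond by bond, C7-C3 has covered 18% of the way to its product bond order at the transition state, and S8-C4 has covered 21% of the way to its product bond order. The two forming bonds have made 19% of their change in bond order on average. The structure has a synchronicity of 0.92 at the transition state. S8-C4 and C7-C3 are about equally far along at the transition state. The blind forecast that the transition state would be early holds: the transition state is early.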